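Take the step `Fc1ccccc1[C:3]#[N+:8][O-:4].O=C[C:1](Cl)=[CH2:5]>>O=C[C@:1]1(Cl)[O:4][N:8]=[C:3](c2ccccc2F)[CH2:5]1` and name the bonds that have to be made: C3-C5 and O4-C1. Two bonds form, and none breaks. Three others change their order: C3-N8, C5-C1 and O4-N8, the last only in its computed order.

Now read the partners one at a time. In `[O-:4][N+:8]#[C:3]c1ccccc1F` you have a chain of three atoms: C3 is triply bonded to N8, and N8 carries O4. As drawn, N8 bears a positive formal charge and O4 a negative one. C3 also carries a phenyl ring with a fluorine on the ring carbon next to the point of attachment. In `[CH2:5]=[C:1](Cl)C=O` the double bond joins C1 and C5. C5 is a methylene end, and C1 bears a chlorine and an aldehyde group.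

What does each end of that chain do? Each takes one carbon of the double bond: C3 bonds to the methylene carbon C5, and O4 bonds to the chlorine-bearing carbon C1. Follow the ring round in the product `O=C[C@@:1]1(Cl)[CH2:5][C:3](c2ccccc2F)=[N:8][O:4]1`: O4, N8, C3, C5, C1 and back to O4, a ring of five atoms.

What becomes of the old bonds? C5-C1 drops to a single bond. C3-N8 is triple in the reactant as drawn and double in the product. O4-N8 is drawn single on both sides, and the formal charges on N8 and O4 are gone. C1 keeps its chlorine and its aldehyde group and becomes a stereocentre, with O4 and C5 as its ring neighbours. C3 keeps its fluorophenyl ring, and C5 becomes a ring methylene between C1 and C3.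

And the saddle point itself? In the calculation the reacting atoms there form a ring of five atoms, and the aldehyde carbonyl group is s-cis to the reacting C5-C1 double bond.

Each number in a solvent rests on single points at the gas-phase geometries, in electronic energy at B3LYP-D3(BJ)/def2-SVP, and is set against the gas phase; the barrier is counted from the complex of the two partners; up to 0.5 kcal/mol counts as about the same. The calculation gives the step a barrier of 14.0 kcal/mol in the gas phase. Acetonitrile lowers the barrier by 1.5 kcal/mol in the conductor-like model and lowers it by 2.0 kcal/mol in SMD. Toluene lowers the barrier by 0.8 kcal/mol in the conductor-like model and lowers it by 1.0 kcal/mol in SMD. Of the two solvents in the conductor-like model, acetonitrile gives the lower barrier, by 0.7 kcal/mol. Charges are IAO charges. The labelled atoms are C3, N8 and O4 of the chain and C1 and C5 of the double bond, and at them C3-C5 and O4-C1 form and C3-N8, C5-C1 and O4-N8 change order, the last only in its computed order. The labelled atoms bear about as much charge, whatever its sign, at the transition state as at the reactant end of the path. In every 100 steps computed alike whose labelled atoms bear about as much charge, signs aside, at the transition state, acetonitrile in the conductor-like model lowers the barrier in 51, raises it in 16 and leaves it about the same in 33: this step belongs to the 51 with the lower barrier; in SMD acetonitrile lowers this step's barrier.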